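`Br[C:5]#[N+:4][O-:3].CO[C:1]1=[CH:9]CCCC1=O`

Five atoms make up the ring in which the bonds change: C1 and C9 from one molecule, C5, N4 and O3 from the other. The whole reaction is `Br[C:5]#[N+:4][O-:3].CO[C:1]1=[CH:9]CCCC1=O>>CO[C@:1]12C(=O)CCC[C@H:9]1[O:3][N:4]=[C:5]2Br`.

One molecule is `Br[C:5]#[N+:4][O-:3]`. It is an unbranched chain that runs from bromine through C5 and N4 to O3. C5 carries the bromine and is drawn with a triple bond to N4. N4 has the formal positive charge and O3 the formal negative charge.

The other molecule is `CO[C:1]1=[CH:9]CCCC1=O`, a six-membered carbon ring with a ketone in it. C1 and C9 are the two ends of the ring's double bond. C1 stands next to the carbonyl carbon and carries a methoxy group through its oxygen. C9 carries one hydrogen and a methylene group, one of three in a row that lead round to the carbonyl carbon.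

Two bonds form. C5-C1 forms, a new carbon-carbon bond, and O3-C9 forms, a new carbon-oxygen bond. With these in place, C1-C9 drops to a single bond and C5-N4 drops to a double bond.

The product is `CO[C@:1]12C(=O)CCC[C@H:9]1[O:3][N:4]=[C:5]2Br`, two rings that share C1 and C9. The six-membered carbon ring stays whole, with its ketone and its three methylene groups where they were. Fused to it is a new five-membered ring that runs from C1 to C9, O3, N4 and C5 and back to C1. The bromine stays on C5, which now holds the one double bond of this ring. The methoxy group stays on C1, which now carries four groups: the methoxy oxygen, the carbonyl carbon, C9 and C5. C9 keeps its hydrogen and its methylene neighbour and now bears O3. O3 stands between C9 and N4, and the formal charges of the chain are gone. C1 and C9 are both drawn as stereocentres.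

For this reaction's class there is a card, counted over 51 reactions that we computed ourselves; as drawn, each is a 1,3-dipolar cycloaddition of a nitrile oxide to an alkene, and each has a path that joins its two ends; all of them pair a nitrile oxide with a cyclic enone, and vary in the group on the nitrile oxide's carbon and in the group on the double-bond carbon beside the carbonyl carbon of the cyclohexenone. Energies are electronic energies at ωB97M-V/def2-TZVP//B3LYP-D3(BJ)/def2-SVP in the gas phase; a barrier counts from the separated molecules. From 8.6 kcal/mol to 14.5 kcal/mol run the middle eight tenths of the card's barriers; the median of all is 12.2 kcal/mol. As an estimate for a member left out, the median of the others has a mean absolute error of 2.0 kcal/mol; for 57% of the members it lies within two kcal/mol. Left out in its turn, this reaction is given 12.1 kcal/mol. Computed for this reaction itself, the barrier is 12.2 kcal/mol. Among the card's barriers this one lies inside the span that holds eight of ten. The estimate is 0.1 kcal/mol too low; this miss is smaller than the card's mean error, 2.0 kcal/mol. At the saddle point, C5-C1: between 2.12 Å and 2.28 Å in eight of ten of the card's reactions, 2.21 Å by the card's estimate, 2.24 Å in the calculation; O3-C9: between 2.20 Å and 2.56 Å in eight of ten of the card's reactions, 2.33 Å by the card's estimate, 2.25 Å in the calculation. The saddle point is early, judged by how far the bond changes have come.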